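In `[CH2:3]=[O+:6][O-:8].CCC[NH:1]C>>CCC[N:1](C)[CH2:3][O:6][OH:8]`, the bonds C3-N1 and O8-H1 have to be made and the bond N1-H1 has to be broken. The step drawn here, read from left to right, is an addition of an N-H bond across a carbonyl oxide. The carbonyl oxide `[CH2:3]=[O+:6][O-:8]` carries formal charges on its two oxygens: a positive charge on O6 and a negative charge on the terminal O8. C3, the methylene end, is joined to O6 by a double bond as drawn. The other molecule on the left side, `CCC[NH:1]C`, is a secondary amine, and N1 bears a propyl group, a methyl group and H1. The right side has a single molecule, `CCC[N:1](C)[CH2:3][O:6][OH:8]`, a tertiary amine that also carries a hydroperoxide group. In it, C3 links N1 to O6, and the former H1 is bonded to the terminal oxygen O8. C3-O6 drops to a single bond, and the product carries no formal charges. Each reaction energy is the difference between the separate, relaxed molecules of the two sides: what the product side has, less what the reactant side has; throughout this class two molecules become one; the geometries, the harmonic frequencies and the energies all come from one level, B3LYP-D3(BJ)/def2-SVP in the gas phase; free energies are for ideal gases at 298.15 K, each species at 1 atm; the entropy term of a correction is minus that temperature times the change of entropy, so a loss of entropy gives it a plus sign. A correction of +15.3 kcal/mol leads from this step's reaction energy of -56.1 kcal/mol in electronic energy to -40.8 kcal/mol in free energy. Two molecules end as one, so free motion has turned into vibration: the entropy term alone comes to +12.3 kcal/mol; zero-point energy and thermal enthalpy make up the other +3.0 kcal/mol of the correction. Leaving the class aside and counting all 30,148 computed steps in which two molecules become one, none larger than 28 non-hydrogen atoms, the middle one of the corrections is +18.1 kcal/mol; four in five stay between +16.0 kcal/mol and +19.8 kcal/mol; without a class to go by, the rule by the count of molecules gives the estimate: the electronic reaction energy plus 18.1 kcal/mol, with a margin of 2.1 kcal/mol. That margin comes from the classes counted, most of them cycloadditions, and does not hold for every class: many steps that join two molecules add only about 15 kcal/mol. Counting this class alone, 41 steps give a median correction of +15.8 kcal/mol, four in five between +13.9 kcal/mol and +17.2 kcal/mol; the step told here stands inside that range. The reaction energy in free energy of a further step of this class is estimated as its electronic reaction energy plus 15.8 kcal/mol, the margin being 1.9 kcal/mol (how far that range reaches from its median: at least four in five of the counted steps stay within that margin); neither margin says how accurate a reaction energy is at this level: each measures the spread of the correction. This step by the count of molecules: -38.0 kcal/mol, against -40.8 kcal/mol from the calculation, a gap of 2.8 kcal/mol, outside the count's margin of 2.1 kcal/mol. The class's rule on this step: -56.1 kcal/mol plus 15.8 kcal/mol gives -40.3 kcal/mol, which lies 0.5 kcal/mol from the computed -40.8 kcal/mol, inside the class's margin of 1.9 kcal/mol; here the class's rule comes nearer.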